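Look at what the forecaster had in front of it: `c1c(-c2nc3ccccc3o2)c2nc(c([CH:9]=[O:1])cc2cc1)Cl.C1C[N:7]([C@@H](C1)[C:5](=O)[OH:10])[C:11]1CCOC[CH:4]=1>>c1(cccc2cc([C@H:9]([C@@H:4]3/[C:11](CCOC3)=[N+:7]3\[C@@H](CCC3)[C:5](=O)[O-:10])[OH:1])c(nc12)Cl)-c1oc2c(n1)cccc2`. What happens here is an addition of a proline enamine to an aldehyde. What was the first thought? The forecaster pictured one concerted event through a compact cycle, with C4 attacking C9 and H10 moving to O1.

Read the drawing with me. The substrate carries the aldehyde, C9 double-bonded to O1, on a ring that also bears a chlorine. The pyranone proline enamine carries the acid group, with H10 on O10, and N7 sits on C11 of the C11-C4 double bond. Between the two sides, C9-C4 and O1-H10 form, and H10-O10 breaks.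

What would the acid do? The forecaster reasoned that it should neutralise the charge developing on O1. The forecaster judged the aldehyde strongly activated by its electron-poor ring system. It thought the enamine a good donor.

How high should the barrier be? The forecaster argued that the weak contact between acid and carbonyl and the dispersion contact between two sizable partners should pull the transition state down. The forecaster concluded that this association should offset the intrinsic barrier and leave a positive net value.

And the geometry? The forecaster reasoned that the activated aldehyde should give a somewhat early C9-C4 bond, and that the poorly stable product should push the transition state later. The forecaster also expected O1 to become strongly basic as C9-C4 forms, and expected H10 to sit roughly between O10 and O1.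

Now you can turn to the calculation. Values are gas-phase electronic energy, measured from the isolated molecules. A neural network potential named OrbMol v2 gave both geometries and energies.

How high is the climb? The computation shows a barrier of 5.1 kcal/mol. The blind guess of 4.0 kcal/mol for the barrier ended up 1.1 kcal/mol too low. For the two sides of the reaction you get a reaction energy that comes to -11.9 kcal/mol between the separated, relaxed molecules of the two sides. One initial conformer stands behind the barrier.

Now the new carbon-carbon bond. In the product you find C9-C4 of length 1.59 Å at the path's product end, and at the transition state the computed structure has C9-C4 measuring 2.01 Å in the transition structure. The guess of 2.00 Å for C9-C4 came out 0.01 Å too short.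

How far have the other bonds changed at the transition state? GFN2-xTB supplied the bond orders, of Wiberg's kind. The transition state shows a C9-C4 bond order of 0.42 at the saddle. Beside it stand a C11-C4 bond order of 1.32 and an N7-C11 bond order of 1.38. The aldehyde carbonyl and the acid group contribute an O1-C9 bond order of 1.43 and an O10-C5 bond order of 1.26. For the two bonds to H10 you have an H10-O10 bond order of 0.65 and an O1-H10 bond order of 0.19.

What about the lengths around H10? In the reactant you have H10-O10 of length 0.98 Å at the path's reactant end, and the product has an O1-H10 separation of 0.99 Å at the product end. Now set the two bonds to H10 side by side. O1-H10 at the saddle point, 1.43 Å, is longer than H10-O10, 1.04 Å. The blind guess of 1.25 Å for O1-H10 at the transition state ended up 0.18 Å too short. The potential aims to copy ωB97M-V with def2-TZVPD. A fit to DFT on like steps lowered the energy of the saddle point by three tenths of a kcal/mol. The electronic energies hold no zero-point energy, while a hydrogen moves in this step.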